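`C=C[N:5]=[N+:7]=[N-:4].FC(F)C[C:9]#[CH:3]>>C=C[n:5]1[n:7][n:4][cH:3][c:9]1CC(F)F`

`CC(C)(C)[N:5]=[N+:7]=[N-:4].FC(F)C[C:9]#[CH:3]>>CC(C)(C)[n:5]1[n:7][n:4][cH:3][c:9]1CC(F)F`

Taken from left to right as drawn, the one reaction is a 1,3-dipolar cycloaddition of an azide to an alkyne and so is the other.

The vinyl member and the tert-butyl member differ in one group, the substituent on N5: a vinyl group in the one, a tert-butyl group in the other. On the left-hand side of each reaction stand two separate molecules. One is an organic azide, its chain running N5, N7, N4, with formal charges on N7 and N4. The other, in both members, is a terminal alkyne whose triple bond joins C3, which carries a hydrogen, to C9, which carries a difluoroethyl group. On the right-hand side stands one molecule, a triazole whose ring of five atoms runs N5, N7, N4, C3, C9. Two bonds are new on that side: N5-C9 and N4-C3 form, and none breaks as drawn. The triple bond between C9 and C3 is gone, and those two atoms are neighbours in the ring. The azide chain has given up its cumulated double bonds and its formal charges. The changed group sits directly on an atom whose bonds change: on the end nitrogen N5 of the azide chain on the left, and on the ring nitrogen N5, which holds the new bond to C9, on the right.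

Which member has the lower, that is the more negative, reaction energy is said only for differences above 1.0 kcal/mol; the reaction energies compared are electronic ones, for the gas phase; right-hand side less left-hand side, taken between the separate, relaxed molecules of the two sides: that is either member's reaction energy; structures are not part of the comparison: reactants and products are those optimised at B3LYP-D3(BJ)/def2-SVP for both levels.

For the reaction energy at B3LYP-D3(BJ)/def2-SVP the calculation returns -72.4 kcal/mol for the vinyl member and -71.3 kcal/mol for the tert-butyl member; the vinyl member's reaction energy is the lower of the two, by 1.1 kcal/mol.

The reaction energies at B3LYP-D3(BJ)/def2-TZVP are -64.0 kcal/mol (the vinyl member) and -62.1 kcal/mol (the tert-butyl member): a difference of 1.9 kcal/mol, and the vinyl member lies lower.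

On paper, the tert-butyl member's reaction forwards and the vinyl member's backwards add up to an exchange, whose energy is the tert-butyl member's reaction energy less the vinyl member's.

On going from B3LYP-D3(BJ)/def2-SVP to B3LYP-D3(BJ)/def2-TZVP the reaction energy of the vinyl member shifts by +8.4 kcal/mol, the one of the tert-butyl member by +9.2 kcal/mol; that takes the difference from +1.1 kcal/mol to +1.9 kcal/mol: a change of 0.8 kcal/mol.

In this class, where 420 pairs of 327 reactions are counted, this change of level shifts a reaction energy by 8.3 kcal/mol and the difference within a pair by 0.5 kcal/mol, median sizes; in eight pairs out of ten the difference changes by at most 0.9 kcal/mol; for the 264 pairs that can be ranked at B3LYP-D3(BJ)/def2-SVP, the ranking at B3LYP-D3(BJ)/def2-TZVP is the same in 236, reversed in none and too close to call in 28; this pair is part of that count.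

For a pair of the class that was not counted, estimate the difference at B3LYP-D3(BJ)/def2-TZVP by the one at B3LYP-D3(BJ)/def2-SVP; eight times out of ten the two lie within 0.9 kcal/mol; in 236 of the 264 ranked pairs the lower member stays the same; single reaction energies are shifted at least twice as much, 8.3 kcal/mol against 0.5 kcal/mol in the median; the counts compare one setting with the other and give no verdict on either level.

In this pair the difference changes by 0.8 kcal/mol, within the rule's 0.9 kcal/mol; and the vinyl member keeps the lower reaction energy from B3LYP-D3(BJ)/def2-SVP to B3LYP-D3(BJ)/def2-TZVP.

How often such an estimate holds was counted on some computed cases of the class; for further cases it may hold less often.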